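Start with what the forecaster had and what it lacked. It could see the structures, the bonds that change, the level, the medium and what was asked; it could see no number of the calculation. The step, as drawn, is `C[CH:5]=[N+:9]=[N-:2].C/[CH:3]=[CH:4]\C=O>>C[C@H:5]1[N:9]=[N:2][C@@H:4](C=O)[C@H:3]1C`. As drawn, from left to right, this step is a 1,3-dipolar cycloaddition of a diazo compound to an alkene. Partner A is `C[CH:5]=[N+:9]=[N-:2]`, which bears N2, C5 and N9, and partner B is `C/[CH:3]=[CH:4]\C=O`, which bears C3 and C4.

Reading the drawing first: two bonds form, C5-C3 and N2-C4. C3-C4 drops to a single bond. C5-N9 drops to a single bond as well. The product holds a five-membered ring of C5, N9, N2, C4 and C3, with a methyl group on C5, a methyl group on C3 and the carbonyl group on C4.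

Now the forecast. The forecaster reasoned that C5 would carry the largest coefficient of the highest occupied orbital. It reasoned that the carbonyl group would pull electron density from C3 and leave C3 the most electrophilic site. The main orbital interaction should then run between C5 and C3. C5-C3 should therefore be noticeably shorter at the transition state than N2-C4. The forecaster expected a clear but moderate difference between the two. It thought the methyl group on C3 would stretch C5-C3 slightly and push the barrier up a little. It then guessed a value for the barrier with zero-point energy included. The forecaster pictured an early transition state with the new bonds still long and the reactants little distorted. That look should go with an exothermic ring formation.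

On to the calculation. The saddle point has a single imaginary frequency of 392i cm-1, and the path has a single stage. It is s-cis: the oxygen of the carbonyl group on C4 stands on the same side of its bond to C4 as the double bond C3-C4.

How long are the forming bonds at that point? The optimised structure has C5-C3 at 2.16 Å at the transition state. The forecast of 2.22 Å for C5-C3 came out 0.06 Å too long, which counts as a hit. The second forming bond comes out as N2-C4 at 2.49 Å. The forecast of 2.50 Å for N2-C4 came out 0.01 Å too long, which counts as a hit. For scale, the path closes with C5-C3 at 1.55 Å at the product end of the path and N2-C4 at 1.52 Å.

By bond order is meant the Wiberg bond order in the IAO basis, by charge the IAO charge, at B3LYP-D3(BJ)/def2-SVP. What do the bond orders say about the new bonds? In those terms there is a bond order of 0.40 for C5-C3 at the transition state and a bond order of 0.19 for N2-C4. C5-C3 has covered 41% of the way to its product bond order, and N2-C4 has covered 20% of the way to its product bond order. The two forming bonds have made 30% of their change in bond order on average. The blind forecast that the transition state would be early holds: the transition state is early.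

Next, how the two new bonds relate along the path. At the transition state, C5-C3 is further along than N2-C4, with a synchronicity of 0.67 at the transition state. The motion at the saddle point tells the same thing in its own terms: of the stretching of the two forming bonds in the imaginary mode, C5-C3 makes up 76%. On the side of the old bonds there are a bond order of 1.24 for C5-N9 at the transition state, a bond order of 1.46 for C3-C4 and a bond order of 2.35 for N9-N2.

Between the partners, partner A has given up 0.21 e of charge at the transition state, and partner B has taken up 0.21 e of charge at the transition state.

Energies next. The setting, unless another is named: electronic energy with zero-point energy, ωB97M-V/def2-TZVP//B3LYP-D3(BJ)/def2-SVP, the gas phase, with a barrier measured from the separated molecules. On the frontier orbitals, the gap from the HOMO of partner A to the LUMO of partner B at B3LYP-D3(BJ)/def2-SVP, 3.8 eV, is smaller than the gap from the HOMO of partner B to the LUMO of partner A at B3LYP-D3(BJ)/def2-SVP, 5.7 eV. For the cost of reaching the saddle point, the 14.3 kcal/mol of electronic energy to distort partner A, the 11.1 kcal/mol of electronic energy to distort partner B and the electronic interaction energy of -19.8 kcal/mol between them add up to the barrier of 5.6 kcal/mol in electronic energy above the separated molecules at B3LYP-D3(BJ)/def2-SVP in the gas phase. With a continuum around the molecules, going from the gas phase to the SMD (solvation model based on density) continuum model of acetonitrile at B3LYP-D3(BJ)/def2-SVP, in electronic energy, moves the barrier, counted from the separated molecules, by 0.2 kcal/mol: the two values count as about the same. The whole step comes with a reaction energy of -32.8 kcal/mol in electronic energy with zero-point energy between the separate, relaxed molecules of the two sides at ωB97M-V/def2-TZVP//B3LYP-D3(BJ)/def2-SVP in the gas phase.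

Finally the climb itself, level by level: the barrier in electronic energy with zero-point energy above the separated molecules in the gas phase, always with the saddle point and the minima on both sides as optimised at B3LYP-D3(BJ)/def2-SVP, comes to 7.8 kcal/mol at B3LYP-D3(BJ)/def2-SVP, 6.5 kcal/mol at B3LYP-D3(BJ)/6-31G(d), 8.9 kcal/mol at M06-2X/6-31G(d), 11.7 kcal/mol at M06-2X/def2-TZVP and 11.2 kcal/mol at ωB97M-V/def2-TZVP. The blind forecast of 12.0 kcal/mol for the barrier in electronic energy with zero-point energy above the separated molecules at ωB97M-V/def2-TZVP//B3LYP-D3(BJ)/def2-SVP in the gas phase came out 0.8 kcal/mol too high, which counts as a hit.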